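Trust nothing but the drawing at the start. The step as drawn is `Cc1cc[c:6]([O:7]/[CH:8]=[N:3]/C)nc1>>Cc1cc[c:6]([N:3](C)[CH:8]=[O:7])nc1`. C6 is a ring carbon next to the ring nitrogen, and it bears O7. O7 is joined to C8, a carbon with one hydrogen. C8 carries a double bond to N3, and N3 bears a methyl group. A second methyl group sits on another ring carbon. What must change? C6-N3 forms and C6-O7 breaks. In the drawing, C8-N3 drops to a single bond and O7-C8 rises to a double bond. As drawn, from left to right, this step is a Chapman rearrangement.

What could be expected from these structures alone? The forecaster reasoned that the ring nitrogen would take up negative charge as N3 bonds to C6. It reasoned that this would make the ring a willing migrating group. The forecaster thought that N3 would have to reach C6 at an awkward angle. It expected that angle to keep the barrier up despite the help of the ring nitrogen. The forecaster reasoned that N3 would build partial bonding to C6 first. It expected C6-O7 to stretch and release only then. The forecaster concluded that the path would divide into two stages. It expected the transition state to be central.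

Each of those claims must now face the calculation. What follows is electronic energy at B3LYP-D3(BJ)/def2-SVP in the gas phase wherever nothing else is named, with each barrier counted from the minimum at the reactant end of the path. The bond orders are of Wiberg's kind, in the IAO basis and the charges are IAO charges.

How far along the stretch of changing bonds does the transition state sit? The transition state lies at 36% of the stretch of the path in which the bonds change. And what do C6-N3 and C6-O7 look like there? 36% into the stretch of the path in which the bonds change, the electronic energy at B3LYP-D3(BJ)/def2-SVP in the gas phase stands at 39.6 kcal/mol above the minimum at the reactant end of the path; C6-N3 is 1.87 Å long (bond order 0.47), C6-O7 is 1.75 Å long (0.51). As to where that saddle stands, the blind forecast that the transition state would be central holds: judged by how far the bond changes have come, the transition state is central.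

What does reaching that point cost? The calculation finds a barrier in electronic energy above the minimum at the reactant end of the path at B3LYP-D3(BJ)/def2-SVP in the gas phase that comes to 39.6 kcal/mol. Beside it stands a barrier in electronic energy above the minimum at the reactant end of the path at ωB97M-V/def2-TZVP//B3LYP-D3(BJ)/def2-SVP in the gas phase that comes to 41.6 kcal/mol. On the height of the saddle, the blind forecast of 32.0 kcal/mol for the barrier in electronic energy above the minimum at the reactant end of the path at B3LYP-D3(BJ)/def2-SVP in the gas phase lies 7.6 kcal/mol under the calculated value.

Do C6-N3 and C6-O7 change together or one after the other? At the transition state, C6-O7 and C6-N3 are about equally far along. The two bonds can also be taken one at a time: C6-N3 is half changed at 40% of the stretch of the path in which the bonds change, and C6-O7 is half changed at 38% of that stretch. The blind forecast that C6-N3 would change before C6-O7 along the path stays open: the calculation does not settle it. For the shape of the path, the forecast that the path would run in two stages does not hold: the path has a single stage.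

What is left of C6-O7 on the far side of the saddle? 74% into the stretch of the path in which the bonds change, the electronic energy at B3LYP-D3(BJ)/def2-SVP in the gas phase stands at 6.7 kcal/mol above the minimum at the reactant end of the path; C6-N3 is 1.52 Å long (bond order 0.90), C6-O7 is 2.21 Å long (0.06). At 74% of that stretch the path is not yet at its end: the energy there lies 31.6 kcal/mol above the minimum at the product end of the path. The calculation puts the whole step at a reaction energy of -24.9 kcal/mol in electronic energy between the minima at the two ends of the path at B3LYP-D3(BJ)/def2-SVP in the gas phase.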